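How high is the barrier of the step `s1c2c(cc1)[c:1](nc(N1CCNCC1)n2)[Cl:8].c1c[c:3](ccc1F)[O-:5]>>[Cl-:8].c12c(nc(n[c:1]1[O:5][c:3]1ccc(cc1)F)N1CCNCC1)scc2`, and what do its forming and breaking bonds look like at the saddle point?

As drawn, the step is an attack of an anion on a halogen-bearing aromatic carbon.

The drawn structures settle which bonds are involved: one bond forms, C1-O5, and one breaks, Cl8-C1, which releases chloride. The substrate is built from a six-membered ring with two nitrogens, fused to a five-membered ring with one sulfur. C1 belongs to the nitrogen-bearing ring, with one ring nitrogen as a direct neighbour and a fusion carbon as the other. Between the two ring nitrogens stands a carbon that bears a saturated ring with two further nitrogens. On the other partner, O5 carries the formal negative charge and is bonded to C3, and the fluorine stands on the ring carbon opposite C3.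

Three questions are open. How far has each of the two bonds changed at the saddle point? Does the bond from O5 into its own ring take part? Which partner gives up electrons?

The lengths come first. The optimised structures have Cl8-C1 measuring 1.74 Å at the reactant end of the path and C1-O5 measuring 1.35 Å in the path's last minimum. The saddle point shows lengths of 1.91 Å for C1-O5 and 1.79 Å for Cl8-C1 at the transition state.

Lengths alone leave the bonding unstated, and here GFN2-xTB supplied both the charges and the Wiberg bond orders. The computation returns a bond order of 0.39 for C1-O5 in the transition state beside a bond order of 0.89 for Cl8-C1. C3-O5 is drawn single on both sides of the reaction, and it carries a bond order of 1.26 for C3-O5.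

As for the electrons, the 4-fluorophenoxide has given up charge at the saddle point, and the substrate has taken up charge at the saddle point.

That leaves the energies of the step. For these, energies are gas-phase electronic energy, measured from the complex of the two partners, if nothing else is said. The neural network potential OrbMol v2 supplied the energies and coordinates. How high is the climb? This step has a barrier of 6.1 kcal/mol. And where does it finish? For the step as a whole, the calculation shows a reaction energy that comes to -22.4 kcal/mol between the two end minima, the products lying together as one complex. One initial conformer stands behind the barrier. The potential was trained to match ωB97M-V in def2-TZVPD. A shift fitted to DFT on related steps lowered the energy of the saddle point by three tenths of a kcal/mol.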